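In `C(Oc1c(c2c(cc1)cccc2)/C=C/C(=O)c1ccc(cc1)OC)[C:4]#[CH:2].[N-:6]=[N+:1]=[N:9]C1CCCCC1>>[n:9]1(C2CCCCC2)[cH:2][c:4](COc2ccc3c(c2/C=C/C(c2ccc(OC)cc2)=O)cccc3)[n:6][n:1]1` the bonds to be made are C2-N9 and C4-N6, and no bond is drawn as breaking.

In kind, the step is a cycloaddition of an azide to a terminal alkyne that gives the 1,4-triazole.

What sits on the reacting atoms? C2 carries its hydrogen and nothing else. C4 carries the methylene group, which ties the alkyne through oxygen to the naphthalene ring. N9 carries the cyclohexyl ring, N1 is the central nitrogen of the azide, and N6 is its terminal nitrogen, with no substituent. The aryl ketone arm of the substrate bears no label, and its drawn bonds are the same on both sides. In the product C2 keeps its hydrogen, C4 keeps its methylene group, and a new five-membered ring stands between the two former partners.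

Other bonds need asking about too. C2-C4 is drawn as a triple bond in the substrate, and N9-N1 and N1-N6 are both drawn as double bonds in the azide. The drawing is silent on what becomes of them at the transition state, and silent too on whether the two carbon-nitrogen pairs come equally close there. Those are the things to find out, and each needs its own number.

A note on terms: GFN2-xTB provided both the charges and the Wiberg bond orders. OrbMol v2 (a neural network potential) produced the energies and geometries. The potential was built to copy ωB97M-V with def2-TZVPD. Geometries and energies both carry a correction from a small network trained on related steps at the potential's target DFT level.

How close do the two pairs stand at the transition state? The optimised structure shows C2-N9 of length 2.09 Å and C4-N6 at 2.16 Å in the transition state. What are those distances to be measured against? The finished ring has C2-N9 at 1.34 Å in the path's last minimum and a C4-N6 distance of 1.36 Å at the product end.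

Distances alone leave a doubt, so what do the bond orders say? The saddle point has C2-N9 with a bond order of 0.29 at the saddle point and C4-N6 with a bond order of 0.28. And the bonds drawn as multiple? The same structure has C2-C4 with a bond order of 2.57, N9-N1 with a bond order of 1.46 and N1-N6 with a bond order of 2.09.

Only now is it time to ask about energy.

Gas-phase electronic energy is meant, counted from the partners' complex.

How high is the step? The calculation arrives at a barrier that comes to 24.7 kcal/mol. The start is one located arrangement of the partners, in one conformer, which need not be the lowest.

And where does the step finish? The balance comes to a -69.9 kcal/mol reaction energy from the first minimum to the last.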